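`CC(=O)/[CH:8]=[N+:1](/C)[O-:7].FC(F)[C:2]#[CH:5]`

Two bonds have to be made here, C8-C5 and O7-C2, and today you will follow both through the reaction as drawn: `CC(=O)/[CH:8]=[N+:1](/C)[O-:7].FC(F)[C:2]#[CH:5]>>CC(=O)[C@@H:8]1[N:1](C)[O:7][C:2](C(F)F)=[CH:5]1`. As drawn, from left to right, this step is a 1,3-dipolar cycloaddition of a nitrone to an alkyne.

Let us read the left side atom by atom. In the nitrone `CC(=O)/[CH:8]=[N+:1](/C)[O-:7]`, C8 carries one hydrogen and the carbonyl group, and it is drawn with a double bond to N1. N1 carries a methyl group and a formal plus charge. It is also bonded to O7, which carries a formal minus charge. In the alkyne `FC(F)[C:2]#[CH:5]`, C2 and C5 are joined by a triple bond. C2 carries the difluoromethyl group, and C5 carries one hydrogen.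

Now the right side. The product `CC(=O)[C@@H:8]1[N:1](C)[O:7][C:2](C(F)F)=[CH:5]1` has a five-membered ring. Walk round it and you meet C8, N1, O7, C2 and C5, and then C8 again. The formal charges are gone. C8-N1 is drawn double on the left and single on the right. C5-C2 is drawn triple on the left and double on the right.

That much you can read from the drawing. The rest needs the calculation, and you should know its terms. For the energies, take this convention: what follows is electronic energy at B3LYP-D3(BJ)/def2-SVP in the gas phase, with each barrier counted from the complex of the two partners, wherever nothing else is named. For the bonds, bond orders are Wiberg bond orders in the IAO basis and charges are IAO charges.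

How long are C8-C5 and O7-C2 partway up the climb? In the calculation, 26% into the stretch of the path in which the bonds change, the electronic energy at B3LYP-D3(BJ)/def2-SVP in the gas phase stands at 12.4 kcal/mol above the complex of the two partners; C8-C5 is 2.38 Å long (bond order 0.16), O7-C2 is 2.24 Å long (0.16).

Where does the transition state lie? The transition state comes at 42% of the stretch of the path in which the bonds change.

How high does that transition state stand? The calculation gives a 15.2 kcal/mol barrier above the complex of the two partners, in electronic energy at B3LYP-D3(BJ)/def2-SVP in the gas phase. Beside it stands a 16.0 kcal/mol barrier above the complex of the two partners, in electronic energy at ωB97M-V/def2-TZVP//B3LYP-D3(BJ)/def2-SVP in the gas phase.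

How far have the bond changes come at that point? Judged by how far the bond changes have come at the transition state, 32% on average (under 40% early, over 60% late), the transition state is early; the per cent of the stretch says where it lies on the way, which is another measure. The path runs in one stage.

And beyond the transition state, how long are C8-C5 and O7-C2? On the computed path, 96% into the stretch of the path in which the bonds change, the electronic energy at B3LYP-D3(BJ)/def2-SVP in the gas phase stands at 26.7 kcal/mol below the complex of the two partners; C8-C5 is 1.58 Å long (bond order 0.94), O7-C2 is 1.46 Å long (0.96).

Mind you, at 96% of that stretch the path is not yet at its end: the energy there lies 13.3 kcal/mol above the minimum at the product end of the path. For the whole step, the calculation finds a reaction energy that comes to -40.0 kcal/mol between the minima at the two ends of the path, in electronic energy at B3LYP-D3(BJ)/def2-SVP in the gas phase.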